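On the alkene `CC(C)OC(=O)[CH:9]=[CH2:4]`, isopropyl acrylate, C9 carries one hydrogen and the ester group, whose carbonyl carbon sits right next to it, with the isopropyl group on the ester's single-bonded oxygen. C4, the other alkene carbon, is a bare methylene end with two hydrogens and no substituent. The partner is nitrous oxide, `[N-:1]=[N+:6]=[O:3]`, a chain of three atoms with no hydrogen on it: N1 at one end with a formal negative charge, N6 in the middle with a formal positive charge, and O3 at the other end. The two ends of this chain meet the two alkene carbons. O3-C9 forms at the oxygen end and N1-C4 forms at the nitrogen end, in the same step. C9-C4 drops to a single bond, and O3-N6 drops to a single bond. The transition state is s-cis: the carbonyl oxygen stands on the same side of its bond to C9 as the double bond C9-C4. The product, `CC(C)OC(=O)[C@H:9]1[O:3][N:6]=[N:1][CH2:4]1`, has a new ring of five atoms; C9 now bears oxygen beside the ester group and is a stereocentre as drawn, and C4 now bears nitrogen.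

The numbers of 32 reactions of our own computing, each, as drawn, a 1,3-dipolar cycloaddition of nitrous oxide to an alkene, stand together on a card (a summary in numbers, counted over reactions of one class) of this reaction's class; these reactions all pair nitrous oxide with N-allylmaleimide, or a monosubstituted or 1,1-disubstituted alkene; the card takes, of each reaction, the path that bonds the substituted carbon of the alkene to the oxygen end of the dipole. A barrier counts from the separated molecules; all energies are electronic, at ωB97M-V/def2-TZVP//B3LYP-D3(BJ)/def2-SVP in the gas phase. 27.8 kcal/mol is the card's median barrier, and 27.0 kcal/mol to 28.4 kcal/mol holds eight of ten of its barriers. The card checks itself: one member is left out and estimated by the median of the rest, and so each in turn; the mean miss is 0.6 kcal/mol, and for 97% of the members the estimate comes within two kcal/mol. The card's estimate for this reaction, made without it, comes to 27.8 kcal/mol. For this reaction the calculation gives a barrier of 28.1 kcal/mol. This barrier lies inside the span in which eight of ten of the card's barriers lie. Estimate and calculation lie 0.3 kcal/mol apart, the estimate too low; on the mean the card errs by 0.6 kcal/mol, so this miss is the smaller. At the saddle point, eight of ten of the card's reactions show O3-C9 at 2.11 Å to 2.23 Å; estimate 2.13 Å, calculation 2.11 Å; eight of ten of the card's reactions show N1-C4 at 1.91 Å to 2.01 Å; estimate 1.97 Å, calculation 1.92 Å.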